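In `C[S@@+:9]([CH2-:2])[CH2:5][CH2:6]c1ccc(Br)cc1`, S9 carries the positive charge and three carbons: a methyl group, the negatively charged C2, and C5. C5 is joined to C6, which bears H6 and a benzene ring with a bromine para to the chain. Drawn in full, the step is `C[S@@+:9]([CH2-:2])[CH2:5][CH2:6]c1ccc(Br)cc1>>C[S:9][CH3:2].Brc1ccc([CH:6]=[CH2:5])cc1`. As drawn, from left to right, this step is an alpha',beta elimination of a free sulfonium ylide over five centres, the ylide carbon taking the beta hydrogen, giving an alkene and a sulfide. H6-C2 forms, H6-C6 and C5-S9 break, and the C6-C5 bond rises to a double bond.

The forecaster reasoned that C2 would act as an internal base held close to H6 by the short tether. It expected the ring to spread the negative character developing at C6. The forecaster thought the para bromine would help further. The forecaster reasoned that the sulfur should depart as a neutral sulfide with no new charge. It expected a barrier below that of a stepwise deprotonation or fragmentation because the hydrogen transfer and the carbon-sulfur cleavage would be partly advanced at the same moment. The forecaster expected a downhill reaction because a reactant with separated formal charges would give two closed-shell neutral molecules. The new carbon-hydrogen bond and the conjugated alkene should add to that release of energy.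

Turning to the energies, energies are given in electronic energy at ωB97M-V/def2-TZVP//B3LYP-D3(BJ)/def2-SVP in the gas phase, unless something else is named, and a barrier is counted from the reactant at its lowest located minimum. Over this step the calculation gives a barrier in electronic energy above the reactant at its lowest located minimum at ωB97M-V/def2-TZVP//B3LYP-D3(BJ)/def2-SVP in the gas phase that comes to 17.1 kcal/mol. The blind forecast of 17.0 kcal/mol for the barrier in electronic energy above the reactant at its lowest located minimum at ωB97M-V/def2-TZVP//B3LYP-D3(BJ)/def2-SVP in the gas phase came out 0.1 kcal/mol too low, which counts as a hit.

A second starting point is available. Counted that way, the same saddle point carries a barrier in electronic energy above the minimum at the reactant end of the path at ωB97M-V/def2-TZVP//B3LYP-D3(BJ)/def2-SVP in the gas phase that comes to 17.1 kcal/mol.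

The level of theory comes next. With the saddle point and the minima on both sides kept as optimised at B3LYP-D3(BJ)/def2-SVP, the barrier in electronic energy above the reactant at its lowest located minimum in the gas phase comes to 9.5 kcal/mol at B3LYP-D3(BJ)/def2-SVP, 10.1 kcal/mol at B3LYP-D3(BJ)/6-31G(d), 12.9 kcal/mol at B3LYP-D3(BJ)/def2-TZVP, 13.3 kcal/mol at PBE0-D3(BJ)/def2-TZVP and 17.1 kcal/mol at ωB97M-V/def2-TZVP. Three separate shifts start from the level of the geometries. Going from B3LYP-D3(BJ)/def2-SVP to B3LYP-D3(BJ)/6-31G(d)//B3LYP-D3(BJ)/def2-SVP, in electronic energy in the gas phase, moves the barrier, counted from the reactant at its lowest located minimum, by 0.6 kcal/mol, which counts as about the same. Going from B3LYP-D3(BJ)/def2-SVP to B3LYP-D3(BJ)/def2-TZVP//B3LYP-D3(BJ)/def2-SVP, in electronic energy in the gas phase, raises the barrier, counted from the reactant at its lowest located minimum, by 3.4 kcal/mol. Going from B3LYP-D3(BJ)/def2-SVP to PBE0-D3(BJ)/def2-TZVP//B3LYP-D3(BJ)/def2-SVP, in electronic energy in the gas phase, raises the barrier, counted from the reactant at its lowest located minimum, by 3.8 kcal/mol.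

Solvent enters last. For acetonitrile, going from the gas phase to a conductor-like polarizable continuum model of acetonitrile at B3LYP-D3(BJ)/def2-SVP, in electronic energy, moves the barrier, counted from the reactant at its lowest located minimum, by 0.5 kcal/mol, which counts as about the same, and going from the gas phase to the SMD (solvation model based on density) continuum model of acetonitrile at B3LYP-D3(BJ)/def2-SVP, in electronic energy, moves the barrier, counted from the reactant at its lowest located minimum, by 0.9 kcal/mol, which counts as about the same. For toluene, going from the gas phase to a conductor-like polarizable continuum model of toluene at B3LYP-D3(BJ)/def2-SVP, in electronic energy, moves the barrier, counted from the reactant at its lowest located minimum, by 0.2 kcal/mol, which counts as about the same, and going from the gas phase to the SMD (solvation model based on density) continuum model of toluene at B3LYP-D3(BJ)/def2-SVP, in electronic energy, moves the barrier, counted from the reactant at its lowest located minimum, by 0.1 kcal/mol, which counts as about the same.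

What remains is where the step leads. The step has a -33.6 kcal/mol reaction energy in electronic energy between the minima at the two ends of the path at ωB97M-V/def2-TZVP//B3LYP-D3(BJ)/def2-SVP in the gas phase. It has a -39.6 kcal/mol reaction energy in electronic energy between the minima at the two ends of the path at B3LYP-D3(BJ)/def2-SVP in the gas phase. It also shows a -28.4 kcal/mol reaction energy in electronic energy between the separate, relaxed molecules of the two sides at ωB97M-V/def2-TZVP//B3LYP-D3(BJ)/def2-SVP in the gas phase. On the overall balance, the blind forecast of -30.0 kcal/mol for the reaction energy in electronic energy between the separate, relaxed molecules of the two sides at ωB97M-V/def2-TZVP//B3LYP-D3(BJ)/def2-SVP in the gas phase came out 1.6 kcal/mol too low, which counts as a hit.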